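In `C/[N:4]=[N+:6](/C)[O-:1]` a methyl group sits on each nitrogen, N4 and N6. N6 carries the formal positive charge, and O1, which carries the formal negative charge, bears no group at all. N4 and O1 are the two ends of the three-atom chain, with N6 in the middle. The partner `C[C:2]#[CH:8]` has a methyl group on C2 of its triple bond, and C8 carries a hydrogen and no other group.

Two ends of the chain meet two ends of the triple bond, and two pairings can be drawn. On the substituted carbon at nitrogen path, N4-C2 and O1-C8 form, and the ring of `C[C:2]1=[CH:8][O:1][N:6](C)[N:4]1C` closes. On the substituted carbon at oxygen path, N4-C8 and O1-C2 form, and the ring of `C[C:2]1=[CH:8][N:4](C)[N:6](C)[O:1]1` closes. On either path N4-N6 drops to a single bond in the same step, and C2-C8, triple in the alkyne, is drawn double in the product. At the transition state of each path the reacting atoms form a ring of five atoms.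

The forecaster reasoned that orbital polarization and contact between groups would decide between the two pairings. It reasoned that O1 would be the electron-rich end of the chain and that N4 would be the more electrophilic end. The forecaster argued that the methyl group would push electron density toward C8 and that C2 would be the more electrophilic alkyne carbon. Matching C8 with N4 and C2 with O1 should give the better orbital pairing. The opposite pairing would set the two electron-rich atoms O1 and C8 against each other. The forecaster reasoned that bringing C2 up to N4 would put two methyl groups into contact in the forming ring. Bare O1 should accept the substituted carbon more readily. The forecaster expected that the substituted carbon at oxygen path would have the lower barrier. The forecaster judged that a simple methyl group would leave a clear gap between the two barriers.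

Barriers are counted from the separated molecules; unless something else is named they are given in electronic energy, in the gas phase, at ωB97M-V/def2-TZVP//B3LYP-D3(BJ)/def2-SVP. On the order of the two barriers, the blind forecast that the substituted carbon at oxygen path would have the lower barrier holds: the barrier in electronic energy above the separated molecules at ωB97M-V/def2-TZVP//B3LYP-D3(BJ)/def2-SVP in the gas phase on the substituted carbon at oxygen path, 28.0 kcal/mol, is lower than that on the substituted carbon at nitrogen path, 29.4 kcal/mol. The blind forecast of 2.0 kcal/mol for the gap by which the substituted carbon at oxygen path would lie below the other, both barriers taken in electronic energy above the separated molecules at ωB97M-V/def2-TZVP//B3LYP-D3(BJ)/def2-SVP in the gas phase, came out 0.6 kcal/mol too large, which counts as a hit.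

The two saddle points can now be taken in turn. The optimised structure on the path that joins C2 to N4 has 2.11 Å for N4-C2 and 1.97 Å for O1-C8 at the transition state of the substituted carbon at nitrogen path. Its rival, which joins C8 to N4, has 2.05 Å for N4-C8 and 2.03 Å for O1-C2 at the transition state of the substituted carbon at oxygen path. With both structures in hand, the comparison of the paths can be stated. The substituted carbon at oxygen path is favoured over the substituted carbon at nitrogen path, of the paths computed. In the calculation, the barrier in electronic energy above the separated molecules at ωB97M-V/def2-TZVP//B3LYP-D3(BJ)/def2-SVP in the gas phase of the substituted carbon at nitrogen path lies 1.4 kcal/mol above that of the substituted carbon at oxygen path.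

What separates the two saddle points? Where bonds are compared from here on, by bond order is meant the Wiberg bond order in the IAO basis, at B3LYP-D3(BJ)/def2-SVP. How far have the forming bonds come on each path? The mean share of their change in bond order that the two forming bonds have made at the transition state of the substituted carbon at oxygen path, 38%, and that at the transition state of the substituted carbon at nitrogen path, 39%, are about the same. Within the path that joins C2 to N4, O1-C8 and N4-C2 are about equally far along at the transition state of the substituted carbon at nitrogen path. The balance between the two new bonds is expressed as a synchronicity, and the synchronicity at the transition state of the substituted carbon at nitrogen path, 0.99, is larger than that at the transition state of the substituted carbon at oxygen path, 0.92. As for the place of the saddle points along the paths, the transition state is early in both paths.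

Turning from the saddle points to the two ring products, the reaction energy in electronic energy between the separate, relaxed molecules of the two sides at ωB97M-V/def2-TZVP//B3LYP-D3(BJ)/def2-SVP in the gas phase on the substituted carbon at nitrogen path, -31.1 kcal/mol, is higher than that on the substituted carbon at oxygen path, -33.1 kcal/mol. The calculation also supplies a second pair of barriers: the barrier in electronic energy above the separated molecules at B3LYP-D3(BJ)/def2-SVP in the gas phase on the substituted carbon at oxygen path, 22.9 kcal/mol, is lower than that on the substituted carbon at nitrogen path, 24.0 kcal/mol.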